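The trifluoromethyl member: `C[C:4](=[O:8])[C@@H:6](C(F)(F)F)[SiH3:1]>>C/[C:4]([O:8][SiH3:1])=[CH:6]\C(F)(F)F`.
The 4-pyridyl member: `C[C:4](=[O:8])[C@@H:6](c1ccncc1)[SiH3:1]>>C/[C:4]([O:8][SiH3:1])=[CH:6]\c1ccncc1`.

Each of the two reactions drawn here, read from left to right, is a 1,3-shift of a silyl group from carbon to oxygen.

Same in both reactions: the reacting core. Each reactant is a methyl ketone, with carbonyl carbon C4 double-bonded to O8 and joined to a methyl group and to C6. C6 is a stereocentre holding one hydrogen, the silyl group through Si1, and the one substituent that varies. The bond changes are shared too: Si1-O8 forms and Si1-C6 breaks. C4-O8 drops to a single bond, and C6-C4 rises to a double bond.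

Now the one difference. In the trifluoromethyl member, C6 carries a trifluoromethyl group, attached through its carbon. In the 4-pyridyl member, C6 carries a pyridine ring, attached through the ring carbon opposite the nitrogen. Either way, the changed group sits directly on C6, an atom of the bond that breaks and one end of the carbon-carbon bond that becomes double.

Each product is a silyl enol ether: O8 carries the silyl group, C4 holds O8 and the methyl group, and C6 holds its hydrogen and the changed group at the other end of the new double bond.

Electronic energy and the level B3LYP-D3(BJ)/def2-SVP apply to every barrier here; both members' barriers are counted from the reactant at its lowest located minimum; which barrier is the lower is said only for gaps over 1.0 kcal/mol; each structure is the one optimised in the gas phase, with the solvent model added by a single-point calculation. The trifluoromethyl member's barrier stands at 28.1 kcal/mol and the 4-pyridyl member's at 26.4 kcal/mol in the gas phase; between the two lies a gap of 1.7 kcal/mol, the 4-pyridyl member being the lower. In a conductor-like polarizable continuum model of toluene, the trifluoromethyl member has a barrier of 28.0 kcal/mol and the 4-pyridyl member one of 26.2 kcal/mol, a gap of 1.8 kcal/mol with the 4-pyridyl member as the lower. The trifluoromethyl member's barrier moves by -0.1 kcal/mol from the gas phase to the conductor-like model of toluene, the 4-pyridyl member's by -0.2 kcal/mol; taken as the 4-pyridyl member's barrier less the trifluoromethyl member's, the gap is -1.7 kcal/mol in the gas phase and -1.8 kcal/mol in the conductor-like model of toluene, a move of 0.1 kcal/mol. With 150 pairs of 150 reactions of this class counted, the median size of a barrier's move is 0.4 kcal/mol, that of a gap's move 0.3 kcal/mol; 0.6 kcal/mol or less is the move of eight gaps in ten; where the gap is called in the gas phase, in 98 pairs, the order holds in the conductor-like model of toluene in 92, turns in none and is too close to call in 6; the class's count takes in this pair too. Turning to a further pair of the class, carry the gap over from the gas phase to the conductor-like model of toluene unchanged and allow 0.6 kcal/mol, which covers eight cases of ten; against a gap's 0.3 kcal/mol, a barrier's own median move is 0.4 kcal/mol: more, but not twice as much; these numbers are on the change of medium alone, not on how true the continuum model is. Worked on this pair: a move of 0.1 kcal/mol, within the allowance of 0.6 kcal/mol; the pair's order holds: the 4-pyridyl member has the lower barrier in the gas phase and in the conductor-like model of toluene.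

How often such an estimate holds was counted on some computed cases of the class; for further cases it may hold less often.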